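Question: how does `[H]/N=[C:9](/[NH:5][CH:8]=C)[O:1]O` fragment into `C=COO` and `N=C=N`, what does the transition state look like, and how high is the barrier?

On seeing the structures, the forecaster thought of a four-centre fragmentation, a kind of process that it expected to be costly. As drawn, O1 is bonded to C9, C9 to N5, and N5 to C8, the substituted carbon of the vinyl group. In the step C8-O1 forms, N5-C8 breaks and C9-O1 breaks, so the hydroperoxy group moves from the amidine carbon to the vinyl carbon. The reacting atoms O1, C9, N5 and C8 form a ring of four atoms at the transition state.

The forecaster reasoned that a ring of this size with every partner in plane should put the barrier above that of a six-centre pericyclic step. It thought that some relief would come from the two nitrogen atoms on C9, which it pictured as pushing electron density toward that carbon as the oxygen departs. It also assumed, mistakenly, that C8 would act as a nucleophile toward O1; the nucleophilic carbon of this enamine-type vinyl group is the terminal one. The forecaster judged that the loss of amidine conjugation and the cleavage of two bonds would still be expensive, and it expected the barrier to reflect both the cost and the relief.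

On the position of the transition state, the forecaster argued that the reverse reaction should release energy, so the saddle point was expected to lie late. Both breaking bonds would then be stretched beyond their reactant lengths. The forecaster thought that C9-O1 should be the weaker and more polarised of the two and would be the more stretched. It reasoned that N5-C8 should resist cleavage through some enamine double-bond character and would stay the shorter one.

Now the computed geometry. The starting minimum has C9-O1 at 1.38 Å at the reactant end of the path and N5-C8 at 1.39 Å. At the saddle point the optimised structure shows C9-O1 at 2.11 Å at the transition state. For this oxygen-bearing bond, the forecast of 1.95 Å for C9-O1 came out 0.16 Å too short. The nitrogen-to-vinyl bond comes next, with N5-C8 at 1.60 Å. The forecast of 1.85 Å for N5-C8 came out 0.25 Å too long. The new bond appears as C8-O1 at 1.56 Å, to be set against C8-O1 at 1.36 Å at the product end of the path.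

Lengths alone do not say how far each bond has come, and bond orders are the tool for that question. A word on definitions: by bond order is meant the Wiberg bond order in the IAO basis, by charge the IAO charge, at B3LYP-D3(BJ)/def2-SVP. In these terms C9-O1 has made 80% of its change in bond order at the transition state, while N5-C8 has made 36% of its change in bond order. For the forming bond, C8-O1 has made 68% of its change in bond order. The link between N5 and C9 stands with a bond order of 1.51 for N5-C9. As for the sequence of the two cleavages, along the path N5-C8 lags behind C9-O1, and the path has a single stage. Over the whole set, on average the three forming and breaking bonds stand at 62% of their change in bond order at the transition state. Regarding the place of the saddle point on the path, the blind forecast that the transition state would be late holds: the transition state is late.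

What remains is the energy. The convention is this: barriers are counted from the minimum at the reactant end of the path; unless something else is named they are given in electronic energy, in the gas phase, at ωB97M-V/def2-TZVP//B3LYP-D3(BJ)/def2-SVP. The two ends of the path are separated by a 15.4 kcal/mol reaction energy in electronic energy between the minima at the two ends of the path at ωB97M-V/def2-TZVP//B3LYP-D3(BJ)/def2-SVP in the gas phase. The climb to the four-membered saddle point comes out of the calculation as a 77.2 kcal/mol barrier in electronic energy above the minimum at the reactant end of the path at ωB97M-V/def2-TZVP//B3LYP-D3(BJ)/def2-SVP in the gas phase. On that height, the blind forecast of 46.0 kcal/mol for the barrier in electronic energy above the minimum at the reactant end of the path at ωB97M-V/def2-TZVP//B3LYP-D3(BJ)/def2-SVP in the gas phase came out 31.2 kcal/mol too low.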